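Here is the reaction as drawn, with its reacting atoms labelled: `CO[B:7](OC)[CH2:9]/[CH:6]=[CH:1]/c1cccc(C#N)c1>>CO[B:7](OC)[C@@H:1](c1cccc(C#N)c1)[CH:6]=[CH2:9]`. The step drawn here, read from left to right, is a 1,3-borotropic shift of an allylboron compound. What sits on the reacting atoms of the reactant? Start at boron: B7 carries two methoxy groups, and its third bond goes to C9, a methylene carbon with two hydrogens. C9 is joined to C6, which bears one hydrogen and is the inner carbon of a carbon-carbon double bond. The outer carbon of that double bond is C1, which carries one hydrogen and a benzene ring. You can see a cyano group on that ring, meta to C1. The double bond is drawn trans, with C9 and the benzene ring on opposite sides of it, and the reactant has no stereocentre.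

What has to change to get from the left side to the right? Look at boron. The B7-C9 bond breaks, and a new bond, B7-C1, forms. Within the three-carbon chain, C9-C6 rises to a double bond and C6-C1 drops to a single bond. Do the methoxy groups take part? No: both stay on B7, and the benzene ring and its cyano group keep all their bonds as drawn.

What is new in the product? C1 now bears boron, hydrogen, the benzene ring and C6, four different groups, and it is drawn as a stereocentre of one configuration. C9 is now a methylene end, with no bond to boron. Barriers from the reactant at its lowest located minimum, in electronic energy, in the gas phase, on geometries optimised at B3LYP-D3(BJ)/def2-SVP. Between M06-2X/def2-TZVP and ωB97M-V/def2-TZVP this step's barrier moves by +1.4 kcal/mol: from 36.8 kcal/mol to 38.2 kcal/mol. The class's own record, 47 steps computed alike: a median move of +1.5 kcal/mol, eight of ten from +1.2 kcal/mol to +1.7 kcal/mol: this step lies inside that span. For a next step of this class computed alike: add the class's median to the barrier at M06-2X/def2-TZVP and allow for 0.3 kcal/mol: so near the sum came to the barrier at ωB97M-V/def2-TZVP in eight of ten or more of these steps. This step's own sum, 38.3 kcal/mol, misses its barrier at ωB97M-V/def2-TZVP by 0.1 kcal/mol: within the allowance.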